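`CCC/[C:8](C)=[S+:6]/[O-:2].C[C:1]#[C:3]c1ncco1`

Two bonds have to form, C8-C1 and O2-C3, in the reaction `CCC/[C:8](C)=[S+:6]/[O-:2].C[C:1]#[C:3]c1ncco1>>CCC[C@:8]1(C)[S:6][O:2][C:3](c2ncco2)=[C:1]1C`. As drawn, from left to right, this step is a 1,3-dipolar cycloaddition of a sulfine (a thiocarbonyl oxide) to an alkyne. This sulfine has two forms, and this step starts from the one with the larger group on carbon across from the oxygen; its barrier and reaction energy count from that form alone. The sulfine is a chain of three atoms, C8, S6 and O2. C8 carries a methyl group and a propyl group and is double-bonded to S6. S6 bears the formal positive charge, and O2, bonded to S6 alone, bears the formal negative charge. The alkyne has two carbons, C1 and C3, joined by a triple bond. C1 carries a methyl group. C3 carries a five-membered oxazole ring, attached through the ring carbon that stands between its nitrogen and its oxygen. The two ends of the sulfine chain, C8 and O2, are the atoms that meet the alkyne: C8 bonds to C1, and O2 bonds to C3. C8-S6 drops to a single bond, and C1-C3, triple in the alkyne, is a double bond in the product. The product is an uncharged five-membered ring of C8, S6, O2, C3 and C1, in which sulfur and oxygen are neighbours. C8 now bears the methyl group, the propyl group, S6 and C1, and is a stereocentre. Both barriers are electronic energies in the gas phase, counted from the complex of the two partners, on geometries from B3LYP-D3(BJ)/def2-SVP. This step's barrier reads 26.4 kcal/mol at B3LYP-D3(BJ)/def2-SVP and 30.7 kcal/mol at B3LYP-D3(BJ)/def2-TZVP, a move by +4.3 kcal/mol. In its class, 50 steps computed alike, the same change comes to +4.8 kcal/mol in the median and to between +3.8 kcal/mol and +5.7 kcal/mol in eight of ten: this step lies inside that span. What carries over to a next step computed alike is the barrier at B3LYP-D3(BJ)/def2-SVP plus the class's median, with an allowance of 1.0 kcal/mol, as an estimate of the barrier at B3LYP-D3(BJ)/def2-TZVP: eight of ten or more of the counted steps lay inside. If nothing is added, this step's barrier at B3LYP-D3(BJ)/def2-SVP is 4.3 kcal/mol off the one at B3LYP-D3(BJ)/def2-TZVP; adding the median gives 31.2 kcal/mol and leaves 0.5 kcal/mol: within the allowance. This step is itself among the 50 steps counted.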